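How high is the barrier for this ethoxy-bearing chain to close its two rings, and where along the path does the transition state lie?

Let us start with the drawing: `CCO[C:7](/[CH:1]=[CH:3]/CCC[CH:2]=[CH2:5])=[CH2:9]>>CCO[C:7]1=[CH:1][C@@H:3]2CCC[C@@H:2]2[CH2:5][CH2:9]1`. On the left, the ethoxy group sits on C7, and C7 is doubly bonded to the methylene end C9. C7 is also joined to C1, which is doubly bonded to C3. C3 carries a chain of three methylene groups, and that chain ends at C2, which is doubly bonded to the methylene end C5. C1, C3 and C2 each carry one hydrogen. C5 and C9 are the two methylene ends, and each carries two hydrogens.

As drawn, from left to right, this step is an intramolecular Diels-Alder reaction.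

The chain joins C3 to C2, so the reacting atoms all lie in one molecule. Two bonds form as drawn: C3-C2 and C9-C5. On the right, C1-C7 rises to a double bond, C3-C1 drops to a single bond, C7-C9 drops to a single bond, and C2-C5 drops to a single bond. The drawn product holds a five-membered ring fused to a six-membered ring, and the ethoxy group stands on the six-membered ring. The new ring runs through C7, C1, C3, C2, C5 and C9. The other ring runs through C3, C2 and the three methylene groups of the chain.

For the numbers ahead, what follows is electronic energy at B3LYP-D3(BJ)/def2-SVP in the gas phase, with each barrier counted from the minimum at the reactant end of the path, wherever nothing else is named. As for the bonds, the bond orders are of Wiberg's kind, in the IAO basis.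

How high is the barrier? In the calculation, this step has a 21.5 kcal/mol barrier at B3LYP-D3(BJ)/def2-SVP in the gas phase, in electronic energy, above the minimum at the reactant end of the path. Beside it stands a 27.4 kcal/mol barrier at ωB97M-V/def2-TZVP//B3LYP-D3(BJ)/def2-SVP in the gas phase, in electronic energy, above the minimum at the reactant end of the path.

Where does the transition state lie? The transition state is reached at 45% of the stretch of the path in which the bonds change. At that saddle point, the ring fusion at C3-C2 is cis. Now look at C3-C2 and C9-C5 there. 45% into the stretch of the path in which the bonds change, the electronic energy at B3LYP-D3(BJ)/def2-SVP in the gas phase stands at 21.5 kcal/mol above the minimum at the reactant end of the path; C3-C2 is 2.31 Å long (bond order 0.32), C9-C5 is 2.15 Å long (0.43).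

How far have the bond changes come at this transition state? Judged by how far the bond changes have come at the transition state, 38% on average (under 40% early, over 60% late), the transition state is early; the per cent of the stretch says where it lies on the way, which is another measure. Along the path the bonds change in one stage.

Then take C3-C2 and C9-C5 again on the other side of the transition state. 74% into the stretch of the path in which the bonds change, the electronic energy at B3LYP-D3(BJ)/def2-SVP in the gas phase stands at 5.1 kcal/mol above the minimum at the reactant end of the path; C3-C2 is 2.02 Å long (bond order 0.74), C9-C5 is 1.82 Å long (0.86).

From the point at 74% of that stretch the energy has 40.5 kcal/mol yet to fall to the minimum at the product end of the path. The calculation gives a reaction energy of -35.4 kcal/mol at B3LYP-D3(BJ)/def2-SVP in the gas phase, in electronic energy, between the minima at the two ends of the path.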